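What sits on the reacting atoms? The reaction as drawn is `C[C:3]([CH:9]=[CH2:4])=[CH2:6].COC(=O)C[CH:8]=[O:1]>>COC(=O)C[C@@H:8]1[CH2:6][C:3](C)=[CH:9][CH2:4][O:1]1`. C3 carries a methyl group and is bonded to both C6 and C9, while C4 is the far end of the diene. C8 is the aldehyde carbon, double-bonded to O1, and its methylene neighbour links it to an ester group.

As drawn, from left to right, this step is a hetero-Diels-Alder reaction of a diene with a heterodienophile.

C6-C8 and C4-O1 are the two bonds that form, closing a six-membered ring with O1 in it. C3-C9 rises to a double bond, C6-C3 and C9-C4 drop to single bonds, and C8-O1 drops to a single bond.

What could be said of the height of the barrier from this alone? The forecaster reasoned that the unconjugated ester group would give the carbonyl only a mild inductive pull. The forecaster thought that a simple aldehyde would be a sluggish dienophile toward a plain diene without acid catalysis, so it expected a barrier above that of an activated carbon-carbon cycloaddition. The forecaster expected the exchange of two pi bonds for two sigma bonds to be favorable, but it reasoned that the strong carbonyl pi bond and the lost conjugation of the diene would offset part of the gain. It expected a moderately favorable step, less so than an all-carbon cycloaddition.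

A barrier needs its terms fixed before it can be tested: here the level is ωB97M-V/def2-TZVP//B3LYP-D3(BJ)/def2-SVP in the gas phase, energies are told in electronic energy and a barrier is measured from the separated molecules, save where something else is named. On those terms, how high is the saddle point? The calculation finds a 22.6 kcal/mol barrier above the separated molecules, in electronic energy at ωB97M-V/def2-TZVP//B3LYP-D3(BJ)/def2-SVP in the gas phase. The blind forecast of 27.0 kcal/mol for the barrier in electronic energy above the separated molecules at ωB97M-V/def2-TZVP//B3LYP-D3(BJ)/def2-SVP in the gas phase turned out 4.4 kcal/mol too high.

Is that the number to trust? It leaves out the vibrations. The first correction gives a 24.8 kcal/mol barrier above the separated molecules, in electronic energy with zero-point energy at ωB97M-V/def2-TZVP//B3LYP-D3(BJ)/def2-SVP in the gas phase. Thermal terms then bring a 23.7 kcal/mol barrier above the separated molecules, in enthalpy at ωB97M-V/def2-TZVP//B3LYP-D3(BJ)/def2-SVP in the gas phase. The next question is what the free energy says, and here the computed answer is a 38.5 kcal/mol barrier above the separated molecules, in free energy (harmonic, 1 atm) at ωB97M-V/def2-TZVP//B3LYP-D3(BJ)/def2-SVP in the gas phase.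

Soft vibrations need a second look. The treatment of low modes after Grimme places each vibration's entropy between that of a harmonic oscillator and that of a free rotor, closer to the rotor the softer the vibration, while zero-point energy and enthalpy stay harmonic. That treatment yields a 38.8 kcal/mol barrier above the separated molecules, in free energy (low modes after Grimme, 1 atm) at ωB97M-V/def2-TZVP//B3LYP-D3(BJ)/def2-SVP in the gas phase.

What of the standard state? Its change brings a 36.6 kcal/mol barrier above the separated molecules, in free energy (harmonic, 1 M) at ωB97M-V/def2-TZVP//B3LYP-D3(BJ)/def2-SVP in the gas phase. The Grimme counterpart is a 36.9 kcal/mol barrier above the separated molecules, in free energy (low modes after Grimme, 1 M) at ωB97M-V/def2-TZVP//B3LYP-D3(BJ)/def2-SVP in the gas phase.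

From where else can the count start? The calculation also offers a 25.1 kcal/mol barrier above the complex of the two partners, in electronic energy at ωB97M-V/def2-TZVP//B3LYP-D3(BJ)/def2-SVP in the gas phase. The treatment of soft modes gives, from that same start, a 28.2 kcal/mol barrier above the complex of the two partners, in free energy (low modes after Grimme, 1 atm) at ωB97M-V/def2-TZVP//B3LYP-D3(BJ)/def2-SVP in the gas phase. How far apart do the two starting points lie? Counted from the complex of the two partners the barrier in electronic energy at B3LYP-D3(BJ)/def2-SVP in the gas phase is 5.4 kcal/mol higher than counted from the separated molecules. The depth of the complex is no sharp number here: in a double-zeta basis close partners borrow each other's basis functions, and that lowers both the complex and the transition state by a few kcal/mol against the separated molecules.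

Where does the step lead? The path has a -25.5 kcal/mol reaction energy between the minima at the two ends of the path, in electronic energy at ωB97M-V/def2-TZVP//B3LYP-D3(BJ)/def2-SVP in the gas phase. The geometry's own method has a -23.0 kcal/mol reaction energy between the minima at the two ends of the path, in electronic energy at B3LYP-D3(BJ)/def2-SVP in the gas phase. The free molecules have a -28.3 kcal/mol reaction energy between the separate, relaxed molecules of the two sides, in electronic energy at ωB97M-V/def2-TZVP//B3LYP-D3(BJ)/def2-SVP in the gas phase. The blind forecast of -19.0 kcal/mol for the reaction energy in electronic energy between the separate, relaxed molecules of the two sides at ωB97M-V/def2-TZVP//B3LYP-D3(BJ)/def2-SVP in the gas phase turned out 9.3 kcal/mol too high.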